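`C=[C:2](C)[N:7](C)/[C:5](N)=[N:1]/N>>C=[C:2](C)[N:1](N)/[C:5](N)=[N:7]/C`

As drawn, an isopropenyl group sits on the methyl-bearing nitrogen of a guanidine-like unit whose central carbon also carries an amino group and a double bond to a hydrazone-type nitrogen. The isopropenyl carbon changes its nitrogen partner: C2-N1 forms and N7-C2 breaks. The reacting atoms form a ring of four atoms at the transition state.

Atom by atom, the IAO charge, at B3LYP-D3(BJ)/def2-SVP, in e at the reactant end of the path, then at the transition state, then at the product end: C2 0.14, 0.21, 0.12; N7 -0.20, -0.21, -0.41; C5 0.34, 0.38, 0.33; N1 -0.38, -0.21, -0.08.

N1 is the imine nitrogen of the drawing, doubly bonded to the central carbon and carrying an amino group. In the calculation, on the way to the transition state N1 has become more positive by 0.17 e: the largest such shift among the labelled atoms.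

The larger part of the shift in charge on the labelled atoms takes place after the transition state.

Once more in the order reactant end of the path, transition state, product end, the bonds that change have these Wiberg orders (IAO basis, at B3LYP-D3(BJ)/def2-SVP): C2-N1 0.01, 0.65, 1.09; N7-C2 0.97, 0.67, 0.01; N7-C5 1.13, 1.40, 1.68; C5-N1 1.61, 1.22, 1.04.

C2 is the substituted carbon of the isopropenyl group, with a methyl group and a methylene end beside it, and it is held by one nitrogen on each side of the arrow. By the computed orders, of the bonds that form or break, C2-N1, which forms, has come furthest at the transition state, 59% of its change in bond order, and N7-C2, which breaks, least, 32%.

Over the bonds that form or break (C2-N1 and N7-C2), and not over those that only change their order, the synchronicity at the transition state comes to 0.70; at 1 all of them would have gone through the same share of their change in bond order.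

N1 is the end of the new bond to the isopropenyl carbon and of the bond to the central carbon, which is drawn double in the reactant and single in the product. Added up over the changing bonds that end at one atom, the Wiberg orders at the reactant end of the path, at the transition state and at the product end come to: N1 (C2-N1 and C5-N1): 1.62, 1.87, 2.13, at the transition state neither lowest nor highest by as much as 0.10.

For the passage of the isopropenyl group from one nitrogen to the other, the calculation gives a barrier in electronic energy above the minimum at the reactant end of the path at ωB97M-V/def2-TZVP//B3LYP-D3(BJ)/def2-SVP in the gas phase that comes to 46.3 kcal/mol.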